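Which groups sit at the reacting atoms of this step, `CC(=O)[N-:6][N+:1](C)=[CH2:9].COC[C:5]#[CH:8]>>COC[C:5]1=[CH:8][N:6](C(C)=O)[N:1](C)[CH2:9]1`, and which bonds change?

As drawn, from left to right, this step is a 1,3-dipolar cycloaddition of an azomethine imine to an alkyne.

Let us take the azomethine imine `[CH2:9]=[N+:1](C)[N-:6]C(C)=O` to begin with. Its reacting atoms form a chain of N6, N1 and C9. N6 carries the formal negative charge and an acetyl group. N1 carries the formal positive charge and a methyl group, and it is double-bonded to C9, a methylene end with two hydrogens. Now look at the alkyne `[CH:8]#[C:5]COC`, which has its triple bond between C5 and C8. C8 is the terminal carbon and bears one hydrogen, while C5 bears a methoxymethyl group.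

Next, join the ends of the two molecules. C9-C5 forms at the methylene end, and N6-C8 forms at the acetyl-bearing nitrogen. C9-N1 drops to a single bond. C5-C8, triple in the alkyne, is a double bond in the product `COC[C:5]1=[CH:8][N:6](C(C)=O)[N:1](C)[CH2:9]1`. That product carries no formal charges, and its five-membered ring consists of C5, C8, N6, N1 and C9.

The geometries are those optimised in the gas phase, and a solvent model enters by single-point energies on them; the barriers told here are electronic energies, all at B3LYP-D3(BJ)/def2-SVP; every barrier is taken from the separated molecules. This step has a barrier of 5.5 kcal/mol in the gas phase and one of 7.6 kcal/mol in a conductor-like polarizable continuum model of acetonitrile; that makes a shift of +2.1 kcal/mol. In the class as counted, 187 steps, the barrier shifts by a median of +3.1 kcal/mol, in eight of ten steps by +1.7 kcal/mol to +5.7 kcal/mol; this step is one of the counted; it lies within that span. Turning to a further step of this class, the barrier in the conductor-like model of acetonitrile is estimated as the one in the gas phase plus 3.1 kcal/mol, in most cases within 2.6 kcal/mol, the farthest that the span runs from its median; the margin is on the shift alone, not on how true the continuum model is; with 2.6 kcal/mol of margin on 3.1 kcal/mol, eight cases of ten share the sign of the shift, while its size runs from +1.7 kcal/mol to +5.7 kcal/mol. Taking this step as the case, 5.5 kcal/mol plus 3.1 kcal/mol is 8.6 kcal/mol, and the calculation in the conductor-like model of acetonitrile has 7.6 kcal/mol, a distance of 1.0 kcal/mol, inside the margin; the barrier in the gas phase, left as it is, lies 2.1 kcal/mol from the value computed in the conductor-like model of acetonitrile.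

How often such an estimate holds was counted on some computed cases of the class; for further cases it may hold less often.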